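`COC(=O)[N-:2]/[N+:3](C)=[N:7]/C.FC(F)[C:6]#[CH:4]`

How does swapping the methoxycarbonyl group on N2 for a trifluoroacetyl group change this cycloaddition?

Start with what the drawings show. The methoxycarbonyl reactant `C/[N:7]=[N+:3](\C)[N-:2]C(=O)OC` and the trifluoroacetyl reactant `C/[N:7]=[N+:3](\C)[N-:2]C(=O)C(F)(F)F` both have a methyl group on N3 and a methyl group on N7. N2 carries the formal negative charge, N3 the formal positive one, and the carbonyl carbon of the varied group is bonded directly to N2. The partner `[CH:4]#[C:6]C(F)F` has a difluoromethyl group on C6 and a hydrogen on C4. N2-C6 forms and N7-C4 forms, so a five-membered ring closes through N3, as in the product `COC(=O)[N:2]1[C:6](C(F)F)=[CH:4][N:7](C)[N:3]1C`. The one change therefore sits on N2, an atom that forms a new bond.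

From these structures the forecaster reasoned that the negative charge of N2 would be drawn onto the carbonyl oxygen in both reactants. It thought the three fluorines and the missing donor oxygen would make the trifluoroacetyl group pull much more strongly. The methoxy oxygen of the ester should partly feed its carbonyl and blunt that pull. The forecaster argued that stronger delocalization would stabilize the starting reactant and make N2 a weaker nucleophile toward C6. The forecaster concluded that the methoxycarbonyl member should have the lower barrier. It also guessed a size for the gap.

What follows is electronic energy at ωB97M-V/def2-TZVP on geometries from B3LYP-D3(BJ)/def2-SVP in the gas phase wherever nothing else is named, with each barrier counted from the separated molecules. The blind forecast that the methoxycarbonyl member would have the lower barrier holds: the barrier in electronic energy above the separated molecules at ωB97M-V/def2-TZVP//B3LYP-D3(BJ)/def2-SVP in the gas phase for the trifluoroacetyl member, 8.6 kcal/mol, is higher than that for the methoxycarbonyl member, 6.9 kcal/mol. On the size of the gap, the blind forecast of 2.5 kcal/mol for the gap by which the methoxycarbonyl member would lie below the other, both barriers taken in electronic energy above the separated molecules at ωB97M-V/def2-TZVP//B3LYP-D3(BJ)/def2-SVP in the gas phase, came out 0.8 kcal/mol too large, which counts as a hit. Member against member, the barrier in electronic energy above the separated molecules at ωB97M-V/def2-TZVP//B3LYP-D3(BJ)/def2-SVP in the gas phase of the methoxycarbonyl member lies 1.7 kcal/mol below that of the trifluoroacetyl member.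

Now to the transition states, and to N2, the atom carrying the change. By bond order is meant the Wiberg bond order in the IAO basis, by charge the IAO charge, at B3LYP-D3(BJ)/def2-SVP. The calculation places N2 with a charge of -0.27 e at the transition state of the methoxycarbonyl member, and beside it stands N2 with a charge of -0.25 e at the transition state of the trifluoroacetyl member.

The bonds to ask about are the two new ones, N2-C6 and then N7-C4. At the transition state of the methoxycarbonyl member, N7-C4 and N2-C6 are about equally far along. How evenly do the bonds of each member change? The synchronicity at the transition state of the methoxycarbonyl member, 0.94, is larger than that at the transition state of the trifluoroacetyl member, 0.88. For the remaining measures, the two members are about the same in the mean share of their change in bond order that the two forming bonds have made, the charge on N7, the charge on C4 and the charge on C6, all at the transition state. As for the position along the path, the transition state is early in both members.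

Where does each step end? The reaction energy in electronic energy between the separate, relaxed molecules of the two sides at ωB97M-V/def2-TZVP//B3LYP-D3(BJ)/def2-SVP in the gas phase for the trifluoroacetyl member, -65.8 kcal/mol, is higher than that for the methoxycarbonyl member, -67.7 kcal/mol.

One more pair of barriers remains for the reader to set beside the first. The barrier in electronic energy above the separated molecules at B3LYP-D3(BJ)/def2-SVP in the gas phase for the trifluoroacetyl member, 2.2 kcal/mol, and that for the methoxycarbonyl member, 1.2 kcal/mol, are about the same.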